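The forecaster thought at once of a four-membered ring opening, with the reactant `CC1=NC(O)C1` giving the open chain `C=C(C)/N=C\O`. With labels the step reads `C[C:2]1=[N:8][CH:3](O)[CH2:4]1>>C[C:2](/[N:8]=[CH:3]\O)=[CH2:4]`.

What do the drawn structures say by themselves? The reactant is a ring of four atoms, C2, N8, C3 and C4. A methyl group stands on C2 and a hydroxyl group on C3. Between reactant and product, C3-C4 breaks. In the reactant the double bond lies between C2 and N8. In the product C2-N8 is drawn single, while C2-C4 and C3-N8 are drawn double. The product is one molecule.

How high did the forecaster expect the barrier to be? The forecaster reasoned from the all-carbon analogue of this ring opening and expected the ring with nitrogen to come out close to it. It reasoned that the hydroxyl group on C3 could feed electron density into the stretching bond, and that this would bring the barrier down if the group turned outward. The forecaster inferred from the product's geometry about the new double bond that the hydroxyl group would turn the other way, so that this help would be lost. The methyl group on C2 was expected to matter hardly at all. The forecaster concluded that the barrier should stay near that of the unsubstituted case.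

Where did it expect the saddle point to lie? The forecaster assumed that the breaking bond would be stretched as in other openings of four-membered rings. It thought that the twisting of the ends and the reordering of the bonds would both be in progress there, so it guessed a central transition state.

The RGD1 data set reports no path followed from this saddle point at a DFT level; it assigned the saddle point to this reaction with a trained classifier. The saddle point and the energies are the set's: electronic energies at B3LYP-D3/TZVP in the gas phase, each side as the set optimised it. Ours, at B3LYP-D3(BJ)/def2-SVP on the set's geometries, are the bond orders (Wiberg, IAO basis) and the IAO charges. The direction told here is the opposite of the one that the set lists, and the barrier at the set's level is counted from the set's own energies of the saddle point and of the side told here as the reactant.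

How long is the breaking bond? The optimised saddle point has C3-C4 measuring 2.16 Å at the transition state. On this length: the forecast of 2.13 Å for C3-C4 is 0.03 Å shorter than the calculated value and counts as a hit.

How are the four changing bonds placed at the saddle point, where the reacting atoms form a ring of four atoms? The breaking bond shows a C3-C4 bond order of 0.50. Around the ring stand a C2-C4 bond order of 1.32, a C2-N8 bond order of 1.50 and a C3-N8 bond order of 1.30. As a share, C3-C4 stands at 51% of its change in bond order. The blind forecast that the transition state would be central holds: this is a central transition state.

What are the energies of the two sides? The ring opening comes with a -10.0 kcal/mol reaction energy. The way back, closing the ring again, has a 50.1 kcal/mol reverse barrier above the product.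

And how high is the climb for the opening itself? The calculation finds a 40.1 kcal/mol barrier above the reactant. For the height, the blind forecast of 32.0 kcal/mol for the barrier lies 8.1 kcal/mol under the calculated value.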